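`[NH2:7][CH:3]=[CH2:4].C=N[C:2]#[N:5]`

Let us start with the bonds. Two bonds have to be made, C4-C2 forms and N5-H7 forms, and one has to go: N7-H7 breaks. The two molecules are `[NH2:7][CH:3]=[CH2:4]` and `C=N[C:2]#[N:5]`, and the product is `[H]/[N:7]=[CH:3]/[CH2:4]/[C:2](N=C)=[N:5]\[H]`.

Follow the atoms with me. H7 starts on N7, and N7 is joined to C3, which carries a double bond to the methylene end C4. In the other molecule C2 and N5 make up the cyano group. C4 attaches to C2, and H7 moves over from N7 to N5. What happens to the bonds in between? Read it off the drawings: C4-C3 drops to a single bond, C3-N7 rises to a double bond, and C2-N5 drops to a double bond. Now count the reacting atoms: H7, N7, C3, C4, C2, N5. At the saddle point these form a ring of six atoms.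

The geometries, the saddle point's and those of the minima on both sides of it, were optimised at B3LYP-D3(BJ)/def2-SVP in the gas phase. Every other level is a single point on those geometries. Here is what you want to know. How high is the barrier at each level? And how much does the number move when you leave the level of the geometries?

You need a convention before any energy: barriers are counted from the separated molecules; unless something else is named they are given in electronic energy, in the gas phase, at B3LYP-D3(BJ)/def2-SVP. The calculation gives, at the geometries' own level, a barrier of 13.8 kcal/mol in electronic energy above the separated molecules at B3LYP-D3(BJ)/def2-SVP in the gas phase. Take away the dispersion term of the functional and keep the basis set, and the calculation gives a barrier of 18.7 kcal/mol in electronic energy above the separated molecules at B3LYP/def2-SVP//B3LYP-D3(BJ)/def2-SVP in the gas phase. What of the next functional? There you find a barrier of 21.1 kcal/mol in electronic energy above the separated molecules at M06-2X/def2-TZVP//B3LYP-D3(BJ)/def2-SVP in the gas phase. The remaining functional gives a barrier of 21.0 kcal/mol in electronic energy above the separated molecules at ωB97M-V/def2-TZVP//B3LYP-D3(BJ)/def2-SVP in the gas phase.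

Now the shifts, in the same order of levels. By the calculation, going from B3LYP-D3(BJ)/def2-SVP to B3LYP/def2-SVP//B3LYP-D3(BJ)/def2-SVP, in electronic energy in the gas phase, raises the barrier, counted from the separated molecules, by 4.9 kcal/mol. Next in line, going from B3LYP-D3(BJ)/def2-SVP to M06-2X/def2-TZVP//B3LYP-D3(BJ)/def2-SVP, in electronic energy in the gas phase, raises the barrier, counted from the separated molecules, by 7.4 kcal/mol. And for the remaining functional, going from B3LYP-D3(BJ)/def2-SVP to ωB97M-V/def2-TZVP//B3LYP-D3(BJ)/def2-SVP, in electronic energy in the gas phase, raises the barrier, counted from the separated molecules, by 7.2 kcal/mol.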